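Reading `[Cl:5][C:2][Cl:7].CC(C)(c1cccc(C(F)(F)F)c1)[C:4]#[CH:8]>>CC(C)(c1cccc(C(F)(F)F)c1)[C:4]1=[CH:8][C@@:2]1([Cl:5])[Cl:7]`, the bonds that have to be made are C2-C8 and C2-C4; the drawing breaks none outright, and C8-C4 is a triple bond on the left and a double bond on the right. As drawn, from left to right, this step is an addition of a singlet carbene to an alkyne (a cyclopropene forms). The carbene partner is `[Cl:5][C:2][Cl:7]`, dichlorocarbene: a single carbon, C2, carrying two chlorine atoms, Cl5 and Cl7. The alkyne partner is `[CH:8]#[C:4]C(C)(C)c1cccc(C(F)(F)F)c1`, and its triple bond stands at the end of the chain. The end carbon, C8, carries one hydrogen. The inner carbon, C4, is attached to a quaternary carbon that bears two methyl groups and a benzene ring, and that ring has a trifluoromethyl group in the meta position. The product is `CC(C)([C:4]1=[CH:8][C:2]1([Cl:5])[Cl:7])c1cccc(C(F)(F)F)c1`. Count the atoms on both sides and they balance: every atom of both partners ends up in this one molecule, and the drawing shows no by-product. The product contains a three-membered all-carbon ring with one double bond in it. On the left side of the drawing C2 has two bonds; on the right it has four, two to chlorine and the new ones to C8 and C4. C4 and C8 are the two ends of the ring's double bond, and the hydrogen on C8 is the one hydrogen on the ring.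

A reaction energy here is the product side's energy less the reactant side's, taken between the separate, relaxed molecules of the two sides; throughout this class two molecules become one; energies, geometries and harmonic frequencies alike come from B3LYP-D3(BJ)/def2-SVP, gas phase; free energies are for ideal gases at 298.15 K, each species at 1 atm. The electronic reaction energy of this step, -74.1 kcal/mol, becomes -58.3 kcal/mol in free energy: the correction amounts to +15.8 kcal/mol. The entropy term alone comes to +12.9 kcal/mol: the product is one molecule where two moved and turned freely, and that motion is now vibration; beside the entropy term stands +2.9 kcal/mol of zero-point energy and thermal enthalpy. Whatever the class, over 22,021 computed steps in which two molecules become one, the largest with 28 non-hydrogen atoms, the corrections centre on a median of +18.1 kcal/mol, with four in five between +16.1 kcal/mol and +19.7 kcal/mol; where no class is known, add 18.1 kcal/mol to the electronic reaction energy and keep a margin of 2.0 kcal/mol. The margin is too narrow for some kinds of joining, though, whose correction is only about 15 kcal/mol. Narrowed to this class (239 counted steps) the median correction is +16.0 kcal/mol and four in five fall between +15.2 kcal/mol and +16.9 kcal/mol; this step's own correction lies inside that range. The reaction energy in free energy of a further step of this class is estimated by its electronic reaction energy plus 16.0 kcal/mol, the margin being 0.9 kcal/mol, that range's farthest reach from its median; both margins are on the correction between the two kinds of energy, neither on the level's own error. This step by the coarser rule: -56.0 kcal/mol, against -58.3 kcal/mol from the calculation, a gap of 2.3 kcal/mol, outside that rule's margin of 2.0 kcal/mol. With the class known, -74.1 kcal/mol plus 16.0 kcal/mol comes to -58.1 kcal/mol, which leaves 0.2 kcal/mol to the computed -58.3 kcal/mol, inside the class's margin of 0.9 kcal/mol; here the class's rule comes nearer. With the geometries unchanged, a better level, ωB97M-V/def2-TZVP, gives this step an electronic reaction energy of -68.0 kcal/mol.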